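The drawn structures come first: `[C:7]1(NC(c2c(F)cc(cc2F)F)=N[C@H]([C:3]=1C(=O)OCC)c1c(Cl)cc(cc1)F)[CH2:2]N1CCN(C)CC1.O=C1[N:1]([O:6])C(=O)c2c1cccc2>>Fc1cc(c(c(F)c1)C1=N[C@@H](c2c(cc(cc2)F)Cl)[C:3](C(=O)OCC)=[C:7](N1)[CH:2]N1CCN(CC1)C)F.[OH:6][N:1]1C(c2c(cccc2)C1=O)=O`.

On the left stand two molecules. The substrate is built on a six-membered ring with two nitrogen atoms. That ring bears the ester group on C3 and a methylene carbon, C2, on C7. C2 carries H2 and a piperazine nitrogen. The phthalimide oxyl has its oxygen, O6, on the imide nitrogen N1. On the right, the former H2 is bonded to O6. The H2-O6 bond forms and the C2-H2 bond breaks.

In kind, the step is a hydrogen atom transfer to the phthalimide N-oxyl radical.

How readily should C2 give up H2? The forecaster was shown the structures, the changing bonds, the method and what was asked, but no number. The forecaster reasoned that C2 would be an unusually good hydrogen donor. It reasoned that the lone pair of the piperazine nitrogen should overlap with the breaking bond and stabilise the developing radical. The forecaster expected the radical to be allylic and to spread onto C3. It thought the ester group on C3 should accept spin density. It thought the ring nitrogen on C7 should donate into the same system too. The forecaster concluded that the C2-H2 bond should be considerably weaker than an ordinary one.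

What would that do to the barrier? The forecaster reasoned that the new oxygen-hydrogen bond should make the step exothermic. The forecaster expected charge to flow from the amine-substituted carbon towards the oxyl radical at the transition state, and it reasoned that this polar effect should help. It expected some cost to remain because the amine lone pair and the allyl system would have to align with the breaking bond. It judged that the intrinsic barrier for transfer between carbon and oxygen should count as well.

And the transition state? The forecaster reasoned that an exothermic step should have an early transition state. It expected the breaking C2-H2 bond to be only moderately stretched there. It expected the forming H2-O6 bond to remain the longer of the two.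

Now the energies. Values are gas-phase electronic energy, counted from the complex of the two partners. OrbMol v2 (a neural network potential) gave the structures and energies. The potential mimics ωB97M-V with def2-TZVPD. Each electronic energy holds a correction from a small network taught on related steps at the potential's target DFT level.

How high is the barrier for moving H2 from C2 to O6? The computation returns a 16.5 kcal/mol barrier. The blind forecast of 7.0 kcal/mol for the barrier lay 9.5 kcal/mol too low. The barrier starts from a single conformer and arrangement of the partners, and a lower one may exist.

And how far apart do the two sides of the step lie? This step carries a -7.6 kcal/mol reaction energy from one end of the path to the other, the products staying together as one complex.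

Which bonds around the transfer shift in length? On the carbon side, the computed structures have C7-C2 measuring 1.51 Å in the path's first minimum, C7-C2 at 1.49 Å at the saddle point and C7-C2 at 1.40 Å at the product end of the path. Within the ring, the optimised geometries hold C3-C7 at 1.34 Å at the reactant end, C3-C7 at 1.35 Å in the transition state and C3-C7 at 1.39 Å at the path's product end. On the oxyl side, the calculation places N1-O6 at 1.25 Å at the reactant end of the path, N1-O6 at 1.32 Å in the transition structure and N1-O6 at 1.37 Å in the path's last minimum.

That leaves the hydrogen itself, beginning with its bond to carbon. The optimised structures show C2-H2 of length 1.11 Å at the start of the path and C2-H2 at 1.23 Å at the saddle point. The forecast of 1.24 Å for C2-H2 came out 0.01 Å too long.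

Then comes its bond to the oxyl oxygen. The computed geometries have H2-O6 measuring 0.97 Å at the path's end and H2-O6 at 1.39 Å at the saddle point. The forecast of 1.33 Å for H2-O6 was 0.06 Å too short. The electronic energies include no zero-point energy, while a hydrogen moves in this step.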